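The bonds to be made and the bonds that change their order can all be read from `C[C:2]#[N+:8][S-:3].C[C:6](C)=[CH:7]c1ccoc1>>C[C:2]1=[N:8][S:3][C:6](C)(C)[C@H:7]1c1ccoc1`. As drawn, from left to right, this step is a 1,3-dipolar cycloaddition of a nitrile sulfide to an alkene. Two bonds have to be made: C2-C7 and S3-C6. No bond breaks outright as drawn: C2-N8 goes from a triple bond to a double bond, and C7-C6 drops to a single bond.

The nitrile sulfide is a chain of three heavy atoms in a row, C2, N8 and S3, with a methyl group on C2. As drawn, N8 carries the formal plus charge and S3 the formal minus charge, and S3 is a terminal atom with nothing else on it. The alkene has three substituents on its double bond. C6 bears two methyl groups and no hydrogen. C7 bears one hydrogen and a furan ring, joined through a ring carbon that does not touch the ring oxygen. None of the furan atoms carries a label, and none of its bonds stands among those that change.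

The carbon end of the nitrile sulfide, C2, joins C7, the alkene carbon with the furan on it. The sulfur end, S3, joins C6, the alkene carbon with the two methyl groups. What is new in the product is a five-membered ring of C2, N8, S3, C6 and C7, and the formal charges are gone. S3 now links N8 to C6, C6 is a ring carbon with two methyl groups, and C7 is drawn as a stereocentre bearing its hydrogen and the furan ring.

Counted from the separated molecules: electronic energies, gas phase, geometries from B3LYP-D3(BJ)/def2-SVP throughout. From M06-2X/def2-TZVP to ωB97M-V/def2-TZVP this step's barrier goes from 13.0 kcal/mol to 10.8 kcal/mol: by -2.2 kcal/mol. That move has a median of -1.4 kcal/mol in its class (462 steps computed alike) and runs from -2.1 kcal/mol to -0.9 kcal/mol in eight of ten: this step lies under the lower end of that span. The barrier at M06-2X/def2-TZVP with the class's median added came within 0.7 kcal/mol of the barrier at ωB97M-V/def2-TZVP in eight of ten or more of these steps: allow for as much on a next step of the class. For this step the sum is 11.6 kcal/mol and the barrier at ωB97M-V/def2-TZVP 10.8 kcal/mol: 0.8 kcal/mol apart, outside the allowance; with nothing added the two barriers lie 2.2 kcal/mol apart; this step is one of the 462 steps counted.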